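Start with the two rings as drawn: `C[c:3]1[n:9][n:5](C[Si](C)(C)C)[c:6](=O)[o:1]1` and `C[c:3]1[n:9][n:5](-c2cccc(F)c2)[c:6](=O)[o:1]1`. Each is a five-membered ring of two nitrogens, one oxygen and two carbons, with a methyl group on one carbon and a carbonyl oxygen on the other. The one difference is the group on N5: (trimethylsilyl)methyl in the first, 3-fluorophenyl in the second. The step as drawn for the first is `C[Si](C)(C)C[n:5]1[n:9][c:3](C)[o:1][c:6]1=O>>C[Si](C)(C)C[N-:5][N+:9]#[C:3]C.O=[C:6]=[O:1]`, and for the second `C[c:3]1[n:9][n:5](-c2cccc(F)c2)[c:6](=O)[o:1]1>>C[C:3]#[N+:9][N-:5]c1cccc(F)c1.O=[C:6]=[O:1]`. C3-O1 breaks, N5-C6 breaks, carbon dioxide leaves from C6 and O1, and a chain of C3, N9 and N5 remains, with a formal positive charge on N9 and a formal negative charge on N5. The varied group stands directly on N5, an atom that loses a bond.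

The forecaster reasoned that negative charge would pile up on N5 during ring opening. It expected the 3-fluorophenyl group to spread that charge into its own ring, with the meta fluorine pulling a little more away. The forecaster argued that the aryl group would gain more conjugation on the way to the transition state than it had in the reactant. The forecaster judged that silicon would stand too far from N5 to help, and that the (trimethylsilyl)methyl group would act as a mild electron-releasing alkyl group. The forecaster concluded that the 3-fluorophenyl member would have the lower barrier, and it guessed a figure for the gap.

Barriers are counted from the reactant at its lowest located minimum; unless something else is named they are given in electronic energy, in the gas phase, at ωB97M-V/def2-TZVP//B3LYP-D3(BJ)/def2-SVP. On the choice of member, the blind forecast that the 3-fluorophenyl member would have the lower barrier holds: the barrier in electronic energy above the reactant at its lowest located minimum at ωB97M-V/def2-TZVP//B3LYP-D3(BJ)/def2-SVP in the gas phase for the (trimethylsilyl)methyl member, 60.7 kcal/mol, is higher than that for the 3-fluorophenyl member, 59.6 kcal/mol. As for the size of the difference, the blind forecast of 4.0 kcal/mol for the gap by which the 3-fluorophenyl member would lie below the other, both barriers taken in electronic energy above the reactant at its lowest located minimum at ωB97M-V/def2-TZVP//B3LYP-D3(BJ)/def2-SVP in the gas phase, came out 2.9 kcal/mol too large. In the calculation, the barrier in electronic energy above the reactant at its lowest located minimum at ωB97M-V/def2-TZVP//B3LYP-D3(BJ)/def2-SVP in the gas phase of the 3-fluorophenyl member lies 1.1 kcal/mol below that of the (trimethylsilyl)methyl member.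

Now the transition states. By bond order is meant the Wiberg bond order in the IAO basis, by charge the IAO charge, at B3LYP-D3(BJ)/def2-SVP. The bond to ask about next is N5-C6. The share of its change in bond order that N5-C6 has made at the transition state of the 3-fluorophenyl member, 54%, is larger than that at the transition state of the (trimethylsilyl)methyl member, 48%. The other breaking bond comes next, with the atoms N5 and C6. The two members are about the same in the share of its change in bond order that C3-O1 has made, the charge on N5 and the charge on C6, all at the transition state.

Within one member, how do the two breaking bonds compare? At the transition state of the (trimethylsilyl)methyl member, C3-O1 is further along than N5-C6, and at the transition state of the 3-fluorophenyl member, N5-C6 is less advanced than C3-O1. As for the position on the path, the transition state is late in both members. The end of the step comes next: the reaction energy in electronic energy between the separate, relaxed molecules of the two sides at ωB97M-V/def2-TZVP//B3LYP-D3(BJ)/def2-SVP in the gas phase for the (trimethylsilyl)methyl member, 54.5 kcal/mol, is higher than that for the 3-fluorophenyl member, 48.5 kcal/mol.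

The two ends of C3-O1 carry charge as well. The charge on O1 at the transition state of the 3-fluorophenyl member, -0.49 e, is more positive than that at the transition state of the (trimethylsilyl)methyl member, -0.53 e, and the charge on C3 at the transition state of the 3-fluorophenyl member, 0.25 e, is more positive than that at the transition state of the (trimethylsilyl)methyl member, 0.20 e. Which of these charges goes along with the barrier in this pair?

In this pair the lower barrier in electronic energy above the reactant at its lowest located minimum at ωB97M-V/def2-TZVP//B3LYP-D3(BJ)/def2-SVP in the gas phase goes with the more positive charge on C3 at the transition state.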